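`C=C(CCC)/[CH:3]=[CH:9]\[CH:5]=[CH:4]/[CH3:2]`

At one end of the carbon chain of the reactant sits a methyl group, whose carbon is C2, attached to C4. At the other end lies C3, which carries a carbon bearing a methylene group and a propyl chain. The path from C2 runs through C4, C5 and C9 to C3, with double bonds at C4-C5 and C9-C3 and a single bond at C5-C9. The step as drawn is `C=C(CCC)/[CH:3]=[CH:9]\[CH:5]=[CH:4]/[CH3:2]>>C=C(CCC)[CH2:3]/[CH:9]=[CH:5]\[CH:4]=[CH2:2]`.

H2 stands on C2 in the reactant and on C3 in the product, so the H2-C2 bond breaks and the H2-C3 bond forms. The drawn double bonds shift as well: C2-C4 rises to a double bond, C5-C9 rises to a double bond, C4-C5 drops to a single bond and C9-C3 drops to a single bond. As drawn, from left to right, this step is a [1,5]-sigmatropic hydrogen shift.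

The saddle point and the minima on both sides were optimised at B3LYP-D3(BJ)/def2-SVP in the gas phase; B3LYP/def2-SVP and ωB97X-D/def2-TZVP are single points on those geometries. How high is the barrier for carrying H2 from C2 to C3? How far does that number differ from level to level? And how far does the reaction energy differ?

Unless something else is named, an energy here is an electronic energy at B3LYP-D3(BJ)/def2-SVP in the gas phase and a barrier is counted from the reactant at its lowest located minimum. The single-point levels are taken one at a time, beginning with the one that shares the basis set of the optimisation. Set against B3LYP-D3(BJ)/def2-SVP, B3LYP/def2-SVP//B3LYP-D3(BJ)/def2-SVP raises the barrier, counted from the reactant at its lowest located minimum, by 2.2 kcal/mol; both barriers are in electronic energy in the gas phase. The second single-point level has another functional and another basis set. Set against B3LYP-D3(BJ)/def2-SVP, ωB97X-D/def2-TZVP//B3LYP-D3(BJ)/def2-SVP raises the barrier, counted from the reactant at its lowest located minimum, by 2.0 kcal/mol; both barriers are in electronic energy in the gas phase. Now the barriers themselves, in the same order of levels. On the geometries optimised at B3LYP-D3(BJ)/def2-SVP, the saddle point's and those of the minima on both sides, the barrier in electronic energy above the reactant at its lowest located minimum in the gas phase comes to 37.8 kcal/mol at B3LYP-D3(BJ)/def2-SVP, 40.0 kcal/mol at B3LYP/def2-SVP and 39.8 kcal/mol at ωB97X-D/def2-TZVP.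

The remaining question concerns the two ends of the step, the reactant with its methyl group and the product with its terminal methylene carbon C2. The calculation at the level of the optimisation has a 4.2 kcal/mol reaction energy at B3LYP-D3(BJ)/def2-SVP in the gas phase, in electronic energy, between the reactant and the product, each at its lowest located minimum. Next comes a 3.4 kcal/mol reaction energy at B3LYP/def2-SVP//B3LYP-D3(BJ)/def2-SVP in the gas phase, in electronic energy, between the reactant and the product, each at its lowest located minimum. The third figure is a 1.9 kcal/mol reaction energy at ωB97X-D/def2-TZVP//B3LYP-D3(BJ)/def2-SVP in the gas phase, in electronic energy, between the reactant and the product, each at its lowest located minimum.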